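`O=c1o[cH:7][cH:4][c:2](C(F)(F)F)[cH:1]1.CO[C:8]#[C:5]C`

Let's start with the bonds that have to be made and broken, C1-C5 and C7-C8 in this reaction: `O=c1o[cH:7][cH:4][c:2](C(F)(F)F)[cH:1]1.CO[C:8]#[C:5]C>>CO[C:8]1=[C:5](C)[C@@H:1]2C(=O)O[C@H:7]1[CH:4]=[C:2]2C(F)(F)F`. As drawn, from left to right, this step is a Diels-Alder reaction of a 2-pyrone with an alkyne.

What are the two partners? The pyrone `O=c1o[cH:7][cH:4][c:2](C(F)(F)F)[cH:1]1` is a six-membered ring of five carbons and one oxygen. C7 is the ring carbon bonded to the ring oxygen, and it carries a hydrogen. C1 is bonded to the carbonyl carbon and also carries a hydrogen. Between them lie C4, which carries a hydrogen, and C2, which bears the trifluoromethyl group. In the alkyne `CO[C:8]#[C:5]C`, C8 bears the methoxy group and C5 bears the methyl group.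

Which end of the alkyne meets which end of the pyrone? C1-C5 forms between the carbon beside the carbonyl and the methyl-bearing carbon. C7-C8 forms between the carbon beside the ring oxygen and the methoxy-bearing carbon.

And what has to break? No bond is drawn as lost outright; the other changes are changes of drawn bond order. C1-C2 drops to a single bond. C4-C7 drops to a single bond. C2-C4 rises to a double bond. C5-C8, a triple bond in the alkyne, is a double bond in the product `CO[C:8]1=[C:5](C)[C@@H:1]2C(=O)O[C@H:7]1[CH:4]=[C:2]2C(F)(F)F`. That product is bicyclic, with C1 and C7 as bridgeheads. Three bridges of two atoms each join them: C2 and C4, C5 and C8, and the carbonyl carbon with the ring oxygen.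

The structures are the gas-phase ones throughout, and a solvent model is laid on them in single-point calculations; one level serves throughout, B3LYP-D3(BJ)/def2-SVP, and the energies are electronic; the zero of every barrier is the separated molecules. This step's barrier stands at 16.2 kcal/mol in the gas phase and at 16.9 kcal/mol in a conductor-like polarizable continuum model of toluene: the change of medium shifts the barrier by +0.7 kcal/mol. Taking the 389 counted steps of the class together, the barrier shifts by a median of +0.7 kcal/mol, in eight of ten steps by +0.3 kcal/mol to +1.2 kcal/mol; this step, itself counted, lies within that span. With a further step of the class in view, the estimate of the barrier in the conductor-like model of toluene is the value in the gas phase plus 0.7 kcal/mol; the margin on that is 0.5 kcal/mol (so far does the span reach from its median); what the margin covers is the shift's spread among the counted steps, not a model's error; more than half of the median shift is margin here (0.5 kcal/mol of 0.7 kcal/mol): the direction carries to a further step, the size much less so. Put to this step, the rule gives 16.2 kcal/mol plus 0.7 kcal/mol, or 16.9 kcal/mol: to the tenth the barrier computed in the conductor-like model of toluene; without the 0.7 kcal/mol of the rule the gap is 0.7 kcal/mol.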